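The bonds to be made and broken, named by their atom labels, can be read from the drawing `COC[C:6]#[N+:8][CH-:3]/[CH:2]=[CH:5]/C>>COC[C:6]1=[N:8][CH:3]=[CH:2][C@H:5]1C`. As drawn, from left to right, this step is a 1,5-electrocyclisation of a C-vinyl nitrile ylide. The new bond is C6-C5, and it closes a five-membered ring of C6, N8, C3, C2 and C5. No bond is gone on the product side. C3-C2 rises to a double bond, and C2-C5 drops to a single bond. The carbon-nitrogen triple bond of the reactant stands as a double bond in the product. The reactant is an open chain with a formal positive charge on N8 and a formal negative charge on C3; the product, a cyclic imine, carries no formal charges. C6 bears a methoxymethyl group. C5 bears a methyl group and one hydrogen. In the product, C5 is a stereocentre, bonded to C2, C6, the methyl carbon and that hydrogen, and is drawn as one configuration. A reaction energy is the difference between the reactant and the product, each at its lowest located minimum; all energies are electronic energies in the gas phase; both levels are run on one set of geometries, from B3LYP-D3(BJ)/def2-SVP. From B3LYP-D3(BJ)/def2-SVP to ωB97M-V/def2-TZVP this step's reaction energy goes from -38.0 kcal/mol to -47.4 kcal/mol: the reaction energy shifts by -9.4 kcal/mol. Over 145 counted steps of this class, the shift has a median of -8.9 kcal/mol, eight of ten from -9.8 kcal/mol to -7.4 kcal/mol; this step, one of those counted, lies inside that span. For a further step of this class, the reaction energy at ωB97M-V/def2-TZVP is estimated as the one at B3LYP-D3(BJ)/def2-SVP less 8.9 kcal/mol; 1.5 kcal/mol is the margin, as far as that span reaches from the median; that margin is on the change of level alone. This step by the rule: -38.0 kcal/mol less 8.9 kcal/mol comes to -46.9 kcal/mol, against -47.4 kcal/mol at ωB97M-V/def2-TZVP, a gap of 0.5 kcal/mol, inside the margin; if the 8.9 kcal/mol is left out, the gap comes to 9.4 kcal/mol.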